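`C[C:6](=O)[C:5](=[O:4])/[C:1](C)=[CH:8]\[NH2:2]`

C6-C8 has to form and C5-C6 has to break in this reaction: `C[C:6](=O)[C:5](=[O:4])/[C:1](C)=[CH:8]\[NH2:2]>>C[C:6](=O)[CH:8]([C:1](C)=[C:5]=[O:4])[NH2:2]`. Its class: steps of two public data sets, computed anew, in which bonds between the same elements form, break and change their order in the same pattern.

Reactant and product are isomers: one molecule goes in, one comes out, and neither drawn molecule holds a ring. The reactant is an open chain with two carbonyl groups side by side. C6 is the carbonyl carbon of an acetyl group, with its methyl group and its oxygen, and it is bonded to C5, the second carbonyl carbon, which carries O4. C5 is bonded in turn to C1, an alkene carbon that carries a methyl group. C1 is double-bonded to C8, and C8 bears one hydrogen and the amino group, N2.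

The acetyl group is the unit that changes its carbon. C5-C6 breaks, and C6, with its methyl group and its oxygen, is attached to C8 through the new bond C6-C8. C1-C8 drops to a single bond, and C5-C1 rises to a double bond. The acetyl group stays whole, the methyl group stays on C1, and no hydrogen changes its atom.

At the saddle point four of the six labelled atoms, C1, C5, C6 and C8, form a ring, and the bonds C5-O4 and N2-C8 lie outside it.

What is new in the product is a ketene, with C1 double-bonded to C5 and C5 double-bonded to O4, and a saturated C8 that bears hydrogen, the amino group, the acetyl group and C1.

Both barriers are electronic energies in the gas phase, counted from the minimum at the reactant end of the path, on geometries from B3LYP-D3(BJ)/def2-SVP. The barrier of this step: 80.5 kcal/mol at M06-2X/def2-TZVP; 81.8 kcal/mol at ωB97M-V/def2-TZVP; the move, +1.3 kcal/mol. Of its class 808 steps are computed alike: for them that move has a median of +0.4 kcal/mol, and eight of ten lie between -1.1 kcal/mol and +2.2 kcal/mol: this step lies inside that span. A small median move, +0.4 kcal/mol: what counts on a next step of this class computed alike is the allowance, 1.8 kcal/mol around the barrier at M06-2X/def2-TZVP with the median added: it held in eight of ten or more of these steps. For this step too the sum came within the allowance: 80.9 kcal/mol, 0.9 kcal/mol from its barrier at ωB97M-V/def2-TZVP; taken as it is, the barrier at M06-2X/def2-TZVP misses that at ωB97M-V/def2-TZVP by 1.3 kcal/mol; this step is itself among the 808 steps counted.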